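In `CC(C)/[CH:1]=[S+:5]/[O-:7].C/[CH:3]=[CH:4]\C(F)(F)F>>CC(C)[C@H:1]1[S:5][O:7][C@H:4](C(F)(F)F)[C@@H:3]1C`, two bonds have to be made, C1-C3 and O7-C4. C1-S5 drops to a single bond, and C3-C4 drops to a single bond. As drawn, from left to right, this step is a 1,3-dipolar cycloaddition of a sulfine (a thiocarbonyl oxide) to an alkene. C1 carries the isopropyl group, C3 the methyl group and C4 the trifluoromethyl group, and the drawn product is a five-membered ring of C1, S5, O7, C4 and C3. The formal charges that S5 and O7 bear in the reactant are gone in the product.

The saddle point of this step is exo, and at it the reacting atoms form a ring of five atoms. It was optimised, along with the minima on both sides, at B3LYP-D3(BJ)/def2-SVP; every other level named below is a single point on those geometries. How high is the barrier at each level, and how far does each number stand from that of the geometry's own level? Energies are given in electronic energy at B3LYP-D3(BJ)/def2-SVP in the gas phase, unless something else is named, and a barrier is counted from the separated molecules.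

The shifts come first, one level at a time. Two of the other levels belong to the family of the geometry's own level. Set against B3LYP-D3(BJ)/def2-SVP, B3LYP/def2-SVP//B3LYP-D3(BJ)/def2-SVP raises the barrier, counted from the separated molecules, by 10.1 kcal/mol, both in electronic energy in the gas phase. With the basis set changed, set against B3LYP-D3(BJ)/def2-SVP, B3LYP-D3(BJ)/6-31G(d)//B3LYP-D3(BJ)/def2-SVP moves the barrier, counted from the separated molecules, by 0.6 kcal/mol, which counts as about the same, both in electronic energy in the gas phase. A second family of levels supplies the remaining three, taken one basis set after another. Set against B3LYP-D3(BJ)/def2-SVP, M06-2X/6-31G(d)//B3LYP-D3(BJ)/def2-SVP raises the barrier, counted from the separated molecules, by 2.9 kcal/mol, both in electronic energy in the gas phase. On the next basis set, set against B3LYP-D3(BJ)/def2-SVP, M06-2X/6-311+G(d,p)//B3LYP-D3(BJ)/def2-SVP raises the barrier, counted from the separated molecules, by 5.6 kcal/mol, both in electronic energy in the gas phase. On the remaining one, set against B3LYP-D3(BJ)/def2-SVP, M06-2X/def2-TZVP//B3LYP-D3(BJ)/def2-SVP raises the barrier, counted from the separated molecules, by 12.1 kcal/mol, both in electronic energy in the gas phase.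

Now the barriers themselves, in the same order of levels. The reference is a barrier of 9.4 kcal/mol in electronic energy above the separated molecules at B3LYP-D3(BJ)/def2-SVP in the gas phase. The next single point yields a barrier of 19.5 kcal/mol in electronic energy above the separated molecules at B3LYP/def2-SVP//B3LYP-D3(BJ)/def2-SVP in the gas phase. With the basis set changed comes a barrier of 10.0 kcal/mol in electronic energy above the separated molecules at B3LYP-D3(BJ)/6-31G(d)//B3LYP-D3(BJ)/def2-SVP in the gas phase. The second family opens with a barrier of 12.2 kcal/mol in electronic energy above the separated molecules at M06-2X/6-31G(d)//B3LYP-D3(BJ)/def2-SVP in the gas phase. Its next basis set carries a barrier of 15.0 kcal/mol in electronic energy above the separated molecules at M06-2X/6-311+G(d,p)//B3LYP-D3(BJ)/def2-SVP in the gas phase. Its remaining basis set carries a barrier of 21.5 kcal/mol in electronic energy above the separated molecules at M06-2X/def2-TZVP//B3LYP-D3(BJ)/def2-SVP in the gas phase.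

What do these levels give for the step as a whole, from the two open molecules to the ring? The reference here is a -44.6 kcal/mol reaction energy in electronic energy between the separate, relaxed molecules of the two sides at B3LYP-D3(BJ)/def2-SVP in the gas phase. The next entry is a -34.7 kcal/mol reaction energy in electronic energy between the separate, relaxed molecules of the two sides at B3LYP/def2-SVP//B3LYP-D3(BJ)/def2-SVP in the gas phase. With the basis set changed, the step has a -42.9 kcal/mol reaction energy in electronic energy between the separate, relaxed molecules of the two sides at B3LYP-D3(BJ)/6-31G(d)//B3LYP-D3(BJ)/def2-SVP in the gas phase. The second family begins with a -52.6 kcal/mol reaction energy in electronic energy between the separate, relaxed molecules of the two sides at M06-2X/6-31G(d)//B3LYP-D3(BJ)/def2-SVP in the gas phase. Then comes a -46.4 kcal/mol reaction energy in electronic energy between the separate, relaxed molecules of the two sides at M06-2X/6-311+G(d,p)//B3LYP-D3(BJ)/def2-SVP in the gas phase. The series closes with a -35.2 kcal/mol reaction energy in electronic energy between the separate, relaxed molecules of the two sides at M06-2X/def2-TZVP//B3LYP-D3(BJ)/def2-SVP in the gas phase.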